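What sits at the reacting atoms of this step, and which bonds are different on the two sides of the drawing?

Start from the groups on the reacting atoms in `C[C:2]#[N+:1][CH2-:3].C[C:9]#[C:8]C1CCC1>>C[C:2]1=[N:1][CH2:3][C:9](C)=[C:8]1C1CCC1`: a methyl group stands on C2 and another on C9, a cyclobutyl ring stands on C8, and C3 is a methylene end with two hydrogens. The step drawn here, read from left to right, is a 1,3-dipolar cycloaddition of a nitrile ylide to an alkyne.

Now take each molecule in turn. The nitrile ylide `C[C:2]#[N+:1][CH2-:3]` has C2 joined to N1 by a triple bond and N1 joined to C3 by a single bond, with a formal positive charge on N1 and a formal negative charge on C3. The alkyne `C[C:9]#[C:8]C1CCC1` carries its triple bond between C8 and C9. The product `C[C:2]1=[N:1][CH2:3][C:9](C)=[C:8]1C1CCC1` is one neutral molecule with a five-membered ring that holds one nitrogen and four carbons. Two bonds are new on the product side: C2-C8 forms, and C3-C9 forms. No bond is gone outright. C8-C9 drops to a double bond, and the carbon-nitrogen triple bond of the ylide stands as a double bond in the product. The formal charges on N1 and C3 are absent on the product side.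

The comparison is of electronic energies in the gas phase; one set of geometries, optimised at B3LYP-D3(BJ)/def2-SVP, serves both levels; a reaction energy is the difference between the separate, relaxed molecules of the two sides. The reaction energy of this step is -80.2 kcal/mol at B3LYP/def2-SVP, -89.4 kcal/mol at B3LYP-D3(BJ)/def2-SVP; the shift is -9.2 kcal/mol. Within the class, over 296 counted steps, shifts run from -9.4 kcal/mol to -5.8 kcal/mol in eight cases of ten, with a median of -7.3 kcal/mol; among those counted, this step lies inside that span. On a further step of the class, the class's rule gives its reaction energy at B3LYP-D3(BJ)/def2-SVP as the one at B3LYP/def2-SVP less 7.3 kcal/mol, allowing 2.1 kcal/mol, that span's farthest reach from its median; that margin is on the change of level alone. This step by the rule: -80.2 kcal/mol less 7.3 kcal/mol comes to -87.5 kcal/mol; at B3LYP-D3(BJ)/def2-SVP the calculation gives -89.4 kcal/mol, 1.9 kcal/mol away, inside the margin.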